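What number counts as the barrier of the step below, and how does that number depend on where the count starts and on the level of theory?

In `CCOC(=O)/[C:1](=[CH:7]\COC[CH:4]=[CH2:6])[CH:5]=[CH2:2]>>CCOC(=O)[C:1]1=[CH:5][CH2:2][CH2:6][C@H:4]2COC[C@@H:7]21`, C1 carries the ester group and stands between two alkene carbons: C5, which is doubly bonded to the methylene end C2, and C7, to which C1 is itself doubly bonded. C7 carries a chain of a methylene group, an oxygen and a second methylene group. That chain ends at C4, which is doubly bonded to the methylene end C6. Two bonds form, C7-C4 and C2-C6. C1-C5 rises to a double bond, while C7-C1, C5-C2 and C4-C6 each drop to a single bond. The drawn product holds a six-membered carbon ring fused to a five-membered ring that contains the oxygen. The step drawn here, read from left to right, is an intramolecular Diels-Alder reaction. The saddle point in the calculation has a trans ring fusion.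

How high does that saddle point stand, from which minimum is it counted, and how far does the number move from one level to another? Here the level is ωB97M-V/def2-TZVP//B3LYP-D3(BJ)/def2-SVP in the gas phase, energies are told in electronic energy and a barrier is measured from the reactant at its lowest located minimum, save where something else is named. On that footing the calculation gives a barrier of 22.3 kcal/mol above the reactant at its lowest located minimum, in electronic energy at ωB97M-V/def2-TZVP//B3LYP-D3(BJ)/def2-SVP in the gas phase.

The minimum at the reactant end of the path is a starting point of its own. Counted from there, the same saddle point carries a barrier of 21.2 kcal/mol above the minimum at the reactant end of the path, in electronic energy at ωB97M-V/def2-TZVP//B3LYP-D3(BJ)/def2-SVP in the gas phase.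

Next comes the level of theory, with the structures left untouched. Keeping the structures of the saddle point and of the minima on both sides as B3LYP-D3(BJ)/def2-SVP gave them, the barrier in electronic energy above the reactant at its lowest located minimum in the gas phase is 17.6 kcal/mol at B3LYP-D3(BJ)/def2-SVP, 22.2 kcal/mol at B3LYP/6-31G(d), 21.7 kcal/mol at M06-2X/def2-TZVP, 20.9 kcal/mol at ωB97X-D/def2-SVP and 22.3 kcal/mol at ωB97M-V/def2-TZVP. Each level can then be set against the one that produced the geometries. In the first comparison, in electronic energy in the gas phase, the change from B3LYP-D3(BJ)/def2-SVP to B3LYP/6-31G(d)//B3LYP-D3(BJ)/def2-SVP raises the barrier, counted from the reactant at its lowest located minimum, by 4.6 kcal/mol. In the second, in electronic energy in the gas phase, the change from B3LYP-D3(BJ)/def2-SVP to M06-2X/def2-TZVP//B3LYP-D3(BJ)/def2-SVP raises the barrier, counted from the reactant at its lowest located minimum, by 4.1 kcal/mol. In the third, in electronic energy in the gas phase, the change from B3LYP-D3(BJ)/def2-SVP to ωB97X-D/def2-SVP//B3LYP-D3(BJ)/def2-SVP raises the barrier, counted from the reactant at its lowest located minimum, by 3.3 kcal/mol.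

Where does the step lead? It leads to the bicyclic ester `CCOC(=O)C1=CCC[C@H]2COC[C@H]12`. The step shows a reaction energy of -43.7 kcal/mol between the minima at the two ends of the path, in electronic energy at ωB97M-V/def2-TZVP//B3LYP-D3(BJ)/def2-SVP in the gas phase. The path has a reaction energy of -41.4 kcal/mol between the minima at the two ends of the path, in electronic energy at B3LYP-D3(BJ)/def2-SVP in the gas phase.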